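`COC(=O)C[N+:7](=[CH2:6])[O-:5].COC[C:3]#[N:4]`

Two bonds have to be made, C6-N4 and O5-C3, and none has to be broken, in the reaction `COC(=O)C[N+:7](=[CH2:6])[O-:5].COC[C:3]#[N:4]>>COC[C:3]1=[N:4][CH2:6][N:7](CC(=O)OC)[O:5]1`. The step drawn here, read from left to right, is a 1,3-dipolar cycloaddition of a nitrone to a nitrile.

In `[CH2:6]=[N+:7]([O-:5])CC(=O)OC`, C6 is the methylene end of a double bond to N7. N7 carries a formal positive charge and the methylene group bearing the ester, and O5 carries a formal negative charge. In `COC[C:3]#[N:4]`, C3 and N4 share a triple bond, and C3 bears the methoxymethyl group. The new bonds tie C6 to N4 and O5 to C3, so the atoms C3, N4, C6, N7 and O5 close into a five-membered ring in `COC[C:3]1=[N:4][CH2:6][N:7](CC(=O)OC)[O:5]1`, and both formal charges are gone. C6-N7 drops to a single bond. N4-C3, triple in the nitrile, is double in the product as drawn.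

At the saddle point, the reacting atoms form a ring of five atoms. This saddle point and the minima on both sides were optimised at B3LYP-D3(BJ)/def2-SVP, and the other levels are single points on those geometries. How high is the barrier at the level of the geometry itself? What number does each other level give for the same saddle point?

Barriers are counted from the separated molecules; unless something else is named they are given in electronic energy, in the gas phase, at B3LYP-D3(BJ)/def2-SVP. The calculation arrives at a 3.3 kcal/mol barrier in electronic energy above the separated molecules at B3LYP-D3(BJ)/def2-SVP in the gas phase. The first single point gives a 10.9 kcal/mol barrier in electronic energy above the separated molecules at B3LYP/6-31G(d)//B3LYP-D3(BJ)/def2-SVP in the gas phase. The second single point comes to a 3.3 kcal/mol barrier in electronic energy above the separated molecules at M06-2X/6-31G(d)//B3LYP-D3(BJ)/def2-SVP in the gas phase.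

Now the whole step, from one side to the other. Its starting figure is a -32.0 kcal/mol reaction energy in electronic energy between the separate, relaxed molecules of the two sides at B3LYP-D3(BJ)/def2-SVP in the gas phase. Next stands a -25.3 kcal/mol reaction energy in electronic energy between the separate, relaxed molecules of the two sides at B3LYP/6-31G(d)//B3LYP-D3(BJ)/def2-SVP in the gas phase. The third figure is a -38.6 kcal/mol reaction energy in electronic energy between the separate, relaxed molecules of the two sides at M06-2X/6-31G(d)//B3LYP-D3(BJ)/def2-SVP in the gas phase.

How far does each single point lie from the barrier at the geometry's own level? Taking the levels in the same order, set against B3LYP-D3(BJ)/def2-SVP, B3LYP/6-31G(d)//B3LYP-D3(BJ)/def2-SVP raises the barrier, counted from the separated molecules, by 7.6 kcal/mol, both in electronic energy in the gas phase. For the remaining level, set against B3LYP-D3(BJ)/def2-SVP, M06-2X/6-31G(d)//B3LYP-D3(BJ)/def2-SVP moves the barrier, counted from the separated molecules, by 0.0 kcal/mol, which counts as about the same, both in electronic energy in the gas phase. Outside that comparison, ωB97M-V/def2-TZVP, which benchmarks usually find more accurate, gives this step a barrier of 7.8 kcal/mol and a reaction energy of -31.8 kcal/mol on the same geometries.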